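`C[CH:9]([C:4](=O)O)[C:6](=O)[O:3]O`

Which bonds change when this one molecule comes apart into two, and what does each reacting atom end up bearing?

The ring of four reacting atoms at the saddle point, C4, C9, C6 and O3, is where the bonds change, in this reaction: `C[CH:9]([C:4](=O)O)[C:6](=O)[O:3]O>>C[CH:9]=[C:6]=O.O=[C:4](O)[O:3]O`.

A carbon-oxygen bond forms, a carbon-carbon bond breaks, a carbon-oxygen bond breaks and a carbon-carbon single bond becomes a double bond: this step and the other members of its class, steps that start from one molecule, taken from two public data sets and computed anew, share this pattern of bonds.

Membership goes by the changing bonds and by which of them share an atom, not by what else the molecule bears; the largest member has 10 non-hydrogen atoms.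

The reactant `C[CH:9]([C:4](=O)O)[C:6](=O)[O:3]O` is an open chain with C9 at its centre. C9 bears a methyl group and one hydrogen and is bonded to two carbonyl carbons. C4 is the carbon of a carboxylic acid group, with a doubly bonded oxygen and a hydroxyl group. C6 is the carbon of a peroxy acid group, with a doubly bonded oxygen and O3, and O3 carries a hydroxyl group through an oxygen-oxygen bond. Between these atoms, C6-O3 breaks and C4-O3 forms. C9-C4 breaks, and C9-C6 rises to a double bond. That double bond stands in `C[CH:9]=[C:6]=O`, where C9 bears the methyl group and one hydrogen and C6 bears its oxygen. The new C4-O3 bond stands in `O=[C:4](O)[O:3]O`, where C4 bears three oxygens and O3 bears its hydroxyl group.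

One level throughout, B3LYP-D3(BJ)/def2-SVP, gas phase, geometries and harmonic frequencies included; in this class one molecule passes through the saddle point; each barrier is taken from the minimum at the reactant end of the path. A barrier with zero-point energy is the electronic barrier plus the change in the energy that vibrations retain at absolute zero. With zero-point energy the barrier of this step reads 63.4 kcal/mol, in electronic energy 66.4 kcal/mol: they differ by the correction, -3.0 kcal/mol. 325 steps of the class are counted: their median correction is -3.1 kcal/mol, and four of five run from -4.3 kcal/mol to -2.0 kcal/mol; this step's correction lies inside that range. A margin of 1.2 kcal/mol around the electronic barrier less 3.1 kcal/mol took in at least four in five of these steps: keep it for a further step. Here: 63.3 kcal/mol with the median correction, 63.4 kcal/mol by the calculation: 0.1 kcal/mol apart, inside the margin.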